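What sits on the reacting atoms? The step as drawn is `CS[C:2](=[S:6])[O:4][CH2:1][CH2:3]c1ccc(C#N)cc1>>CS[C:2]([SH:6])=[O:4].N#Cc1ccc([CH:3]=[CH2:1])cc1`. C2 carries the thiocarbonyl sulfur S6, a sulfur-bound methyl group and O4. O4 leads to the methylene carbon C1, and next to C1 stands C3, which bears H3 and a para-cyanophenyl ring. Which bonds have to change? H3-S6 forms, H3-C3 breaks and C1-O4 breaks. On the right-hand side C3-C1 gains double-bond character, O4-C2 rises to a double bond and C2-S6 drops to a single bond. The reacting atoms form a ring of six atoms at the transition state. The step drawn here, read from left to right, is a Chugaev elimination.

The forecaster reasoned that the thiocarbonyl sulfur would make the cyclic arrangement geometrically easy. It reasoned that the cyano group would stabilise partial negative charge at C3 and that conjugation with the ring would help the new double bond. The forecaster concluded that the barrier should lie near the low end of the range for this step. The forecaster thought that the thiocarbonyl turning into a carbonyl should be the main driving force. It expected a moderately downhill reaction.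

A number needs a convention first. Energies are given in electronic energy at ωB97M-V/def2-TZVP//B3LYP-D3(BJ)/def2-SVP in the gas phase and a barrier is counted from the reactant at its lowest located minimum, unless something else is named. How high is the saddle point? The calculation finds a barrier that comes to 43.3 kcal/mol above the reactant at its lowest located minimum, in electronic energy at ωB97M-V/def2-TZVP//B3LYP-D3(BJ)/def2-SVP in the gas phase. The blind forecast of 31.0 kcal/mol for the barrier in electronic energy above the reactant at its lowest located minimum at ωB97M-V/def2-TZVP//B3LYP-D3(BJ)/def2-SVP in the gas phase proved 12.3 kcal/mol too low.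

What happens once the nuclei vibrate? Zero-point energy gives a barrier that comes to 38.2 kcal/mol above the reactant at its lowest located minimum, in electronic energy with zero-point energy at ωB97M-V/def2-TZVP//B3LYP-D3(BJ)/def2-SVP in the gas phase. Enthalpy gives a barrier that comes to 38.3 kcal/mol above the reactant at its lowest located minimum, in enthalpy at ωB97M-V/def2-TZVP//B3LYP-D3(BJ)/def2-SVP in the gas phase. Harmonic free energy gives a barrier that comes to 38.1 kcal/mol above the reactant at its lowest located minimum, in free energy (harmonic, 1 atm) at ωB97M-V/def2-TZVP//B3LYP-D3(BJ)/def2-SVP in the gas phase. The same question can be put at the level of the geometry, and there at B3LYP-D3(BJ)/def2-SVP in the gas phase, free energy (harmonic, 1 atm) in place of electronic energy lowers the barrier, counted from the reactant at its lowest located minimum, by 5.2 kcal/mol.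

What about the soft vibrations? The treatment of low modes after Grimme places each vibration's entropy between that of a harmonic oscillator and that of a free rotor, the softer the vibration, the closer to the rotor, while zero-point energy and enthalpy stay harmonic. With that treatment the calculation arrives at a barrier that comes to 38.2 kcal/mol above the reactant at its lowest located minimum, in free energy (low modes after Grimme, 1 atm) at ωB97M-V/def2-TZVP//B3LYP-D3(BJ)/def2-SVP in the gas phase. Does the standard state matter? With the standard state changed, the harmonic treatment gives a barrier that comes to 38.1 kcal/mol above the reactant at its lowest located minimum, in free energy (harmonic, 1 M) at ωB97M-V/def2-TZVP//B3LYP-D3(BJ)/def2-SVP in the gas phase. The low-mode treatment, at that same standard state, gives a barrier that comes to 38.2 kcal/mol above the reactant at its lowest located minimum, in free energy (low modes after Grimme, 1 M) at ωB97M-V/def2-TZVP//B3LYP-D3(BJ)/def2-SVP in the gas phase.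

How much hangs on the electronic method? Level after level on the same structures (the saddle point and the minima on both sides, from B3LYP-D3(BJ)/def2-SVP), the barrier in electronic energy above the reactant at its lowest located minimum in the gas phase reads 37.4 kcal/mol at B3LYP-D3(BJ)/def2-SVP, 38.6 kcal/mol at B3LYP-D3(BJ)/6-31G(d), 46.8 kcal/mol at M06-2X/6-31G(d) and 43.3 kcal/mol at ωB97M-V/def2-TZVP. Two of these can be set directly against the level of the geometry. Set against B3LYP-D3(BJ)/def2-SVP, B3LYP-D3(BJ)/6-31G(d)//B3LYP-D3(BJ)/def2-SVP raises the barrier, counted from the reactant at its lowest located minimum, by 1.2 kcal/mol; both barriers are in electronic energy in the gas phase. Set against B3LYP-D3(BJ)/def2-SVP, M06-2X/6-31G(d)//B3LYP-D3(BJ)/def2-SVP raises the barrier, counted from the reactant at its lowest located minimum, by 9.4 kcal/mol; both barriers are in electronic energy in the gas phase.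

Where does the step lead? The step has a 4.8 kcal/mol reaction energy between the minima at the two ends of the path, in electronic energy at ωB97M-V/def2-TZVP//B3LYP-D3(BJ)/def2-SVP in the gas phase. The same path carries a 3.1 kcal/mol reaction energy between the minima at the two ends of the path, in electronic energy at B3LYP-D3(BJ)/def2-SVP in the gas phase. The calculation adds a 10.9 kcal/mol reaction energy between the separate, relaxed molecules of the two sides, in electronic energy at ωB97M-V/def2-TZVP//B3LYP-D3(BJ)/def2-SVP in the gas phase. The blind forecast of -9.0 kcal/mol for the reaction energy in electronic energy between the separate, relaxed molecules of the two sides at ωB97M-V/def2-TZVP//B3LYP-D3(BJ)/def2-SVP in the gas phase proved 19.9 kcal/mol too low.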